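What happens in `CC(=O)[C@@:2]1(C(F)(F)F)[CH2:3][C:5](=O)[O:1]1>>CC(=O)[C:2](C(F)(F)F)=[O:1].O=[C:5]=[CH2:3]`: which bonds change, and how far does the barrier of this step move from one kind of calculation to another?

Let us begin with the bonds. C3-C2 and O1-C5 break, C3-C5 rises to a double bond, and C2-O1 rises to a double bond; no bond forms between atoms that were unconnected in the reactant. The step drawn here, read from left to right, is a [2+2] cycloreversion of a beta-lactone to a ketene and a carbonyl compound.

Now look at the reactant, `CC(=O)[C@@:2]1(C(F)(F)F)[CH2:3][C:5](=O)[O:1]1`, atom by atom. Its four-membered ring is made of C2, C3, C5 and O1. O1 is the ring oxygen, bonded to both C2 and C5. C3 is a methylene carbon that links C2 to C5. C5 is the carbonyl carbon of the ring: besides O1 and C3, it carries a doubly bonded oxygen that has no label. C2 has four different neighbours: O1, C3, an acetyl group and a trifluoromethyl group. It is a stereocentre as drawn.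

The ring opens at two opposite edges, and its four atoms are shared between two molecules. One is the ketene `[CH2:3]=[C:5]=O`, in which the methylene carbon C3 has a new double bond to C5, and C5 bears the unlabelled oxygen as its second double bond. The other is `CC(=O)[C:2](=[O:1])C(F)(F)F`, in which C2 has a new double bond to O1 and is no longer a stereocentre, with its acetyl and trifluoromethyl groups still attached.

Counted from the reactant at its lowest located minimum: electronic energies, gas phase, geometries from B3LYP-D3(BJ)/def2-SVP throughout. Between M06-2X/def2-TZVP and ωB97M-V/def2-TZVP this step's barrier moves by +0.8 kcal/mol: from 51.0 kcal/mol to 51.8 kcal/mol. Over 161 steps of the class, computed alike, that change has a median of +0.7 kcal/mol; its middle eight tenths run from +0.1 kcal/mol to +1.6 kcal/mol: this step lies inside that span. In eight of ten or more of these steps the class's median, added to the barrier at M06-2X/def2-TZVP, gave the barrier at ωB97M-V/def2-TZVP to within 0.9 kcal/mol: on a next step of the class computed alike allow for that much. Held against this step: the sum, 51.7 kcal/mol, lies 0.1 kcal/mol from the barrier at ωB97M-V/def2-TZVP, 51.8 kcal/mol: inside the allowance.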